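`[RhH:4]<-1(<-[C-]#[O+])(<-[CH2:3]=[CH:1]1C(C)(C)C1C(=O)c2c(cccc2)C(=O)C=1O)(<-[C-]#[O+])<-[P:2](C(C)C)(C(C)C)C(C)C`

I start with what stays. P2 remains on Rh4 on both sides, the isopropyl groups remain on P2, and the hydroxynaphthoquinone ring system keeps its link to the quaternary carbon beside C1. Here is the whole step: `[RhH:4]<-1(<-[C-]#[O+])(<-[CH2:3]=[CH:1]1C(C)(C)C1C(=O)c2c(cccc2)C(=O)C=1O)(<-[C-]#[O+])<-[P:2](C(C)C)(C(C)C)C(C)C>>[Rh:4]([C@H:1]([CH3:3])C(C)(C)C1C(=O)c2c(C(C=1O)=O)cccc2)(<-[C-]#[O+])(<-[P:2](C(C)C)(C(C)C)C(C)C)<-[C-]#[O+]`. Both energies and geometries rest on OrbMol v2 (a neural network potential). Now I read the metal. In the starting complex Rh4 holds triisopropylphosphine and two carbon monoxide ligands. H4 sits on Rh4 as well, and the alkene holds on side-on through C1 and C3. C3 is the terminal carbon of the vinyl group. C1 carries the quaternary carbon with its methyl groups. I name the event. The change drawn is an insertion of an alkene into a rhodium-hydrogen bond that gives the branched alkyl. Now I track the bonds. By the drawing, C3-H4 forms, and Rh4-H4 and Rh4-C3 break. C1 stays on Rh4 and ends as the alkyl carbon, with C3 as a methyl group. At the start the alkene lies across the line from Rh4 to H4, so its turn is part of the climb. This is one step of the cycle, from a complex treated as formed.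

The forecaster had the structures, the kind of step and a remark on the starting form, and no number. It took the metal for a crowded, saturated centre whose alkene had to turn and partly slip before C3 could reach H4 while C1 stayed on rhodium, and it folded that cost into the barrier. Hydride transfer to a bound alkene seemed easy on rhodium, as the hydrogen's spherical orbital keeps bonding to both partners at the saddle. But the quaternary carbon on C1, with its methyls and its hydroxynaphthoquinone group, was driven toward the metal beside the phosphine and its isopropyl groups, and that added to the climb. For the end it weighed the gain of a carbon-hydrogen bond and a strong rhodium-carbon bond against the loss of the alkene hold and the rhodium-hydrogen bond, judged the neopentyl-like secondary alkyl weakly held, set that against the relief of losing a ligand, and landed slightly uphill. It pictured an early to central saddle, with the rhodium-hydrogen bond stretched only a little and C3-H4 still long.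

Now the calculated side, read point by point. OrbMol v2 aims to copy ωB97M-V/def2-TZVPD, and a small network trained at that level on similar steps corrected the electronic energies. I take the energies first. Barriers count from the starting form, in gas-phase electronic energy. The step climbs over an activation barrier of 13.7 kcal/mol. One initial conformer stands behind the barrier. Now the forecaster's figure. For the barrier the guess stood at 15.0 kcal/mol, 1.3 kcal/mol too high. The end form faces a barrier of 18.9 kcal/mol for the way back. The step ends 5.2 kcal/mol below its start. The guess of 2.0 kcal/mol for the end minus the start came out 7.2 kcal/mol too high. I keep two notes beside these energies. Zero-point energy is missing from the electronic energies, while a hydrogen moves in this step. One arrangement of the ligands was computed.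

Now the geometry, with the heavy atoms first. C1-C3 is 1.43 Å at the saddle point, against 1.39 Å in the first minimum and 1.54 Å in the second minimum. Rh4-C3 is 2.25 Å in the transition state, and Rh4-C1 is 2.16 Å at the transition state. In the first minimum Rh4-P2 is 2.45 Å, at the saddle point 2.39 Å. Where does the hydrogen sit at the top? The angle Rh4-H4-C3 measures 89° at the saddle, and the angle C1-Rh4-H4 measures 76° at the saddle. C3-H4 is 1.60 Å at the saddle point and 1.09 Å in the second minimum. On C3-H4 in the transition state the forecaster named 1.70 Å, which is 0.10 Å too long. In the first minimum Rh4-H4 is 1.55 Å, at the saddle point 1.62 Å. For Rh4-H4 at the transition state the guess stood at 1.65 Å, 0.03 Å too long.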